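Start with what the drawing shows. In `COc1ccc(/[CH:6]=[N+:4](/C)[O-:8])cc1` the carbon C6 carries one hydrogen and the methoxy-substituted benzene ring, and it is double-bonded to N4. N4 bears a methyl group and a formal positive charge, and its neighbour O8 holds the formal negative charge. The other molecule, `C[C:5]#[CH:9]`, is a terminal alkyne: C5 carries the methyl group and C9 carries the hydrogen.

The product `COc1ccc([C@@H:6]2[N:4](C)[O:8][CH:9]=[C:5]2C)cc1` tells which ends meet. C6-C5 forms, which puts the methyl-bearing alkyne carbon next to the carbon with the aryl group. O8-C9 forms, which joins the oxygen to the alkyne carbon that carries the hydrogen. The C6-N4 double bond drops to a single bond. The C5-C9 triple bond is drawn as a double bond in the product. At the saddle point the reacting atoms C6, N4, O8, C9 and C5 form a ring of five atoms. The whole step is `COc1ccc(/[CH:6]=[N+:4](/C)[O-:8])cc1.C[C:5]#[CH:9]>>COc1ccc([C@@H:6]2[N:4](C)[O:8][CH:9]=[C:5]2C)cc1`.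

The saddle point and the minima on both sides were located at B3LYP-D3(BJ)/def2-SVP, and the two other levels are single points on those geometries. A chemist who picks a barrier out of a paper always picks it at some level. How high is the climb for this addition, and how much does the number move when the same structures are re-evaluated elsewhere? To fix the convention: energies are given in electronic energy at B3LYP-D3(BJ)/def2-SVP in the gas phase, unless something else is named, and a barrier is counted from the separated molecules.

The shifts come before the values themselves, one level after the other. In electronic energy in the gas phase, the change from B3LYP-D3(BJ)/def2-SVP to ωB97M-V/def2-SVP//B3LYP-D3(BJ)/def2-SVP moves the barrier, counted from the separated molecules, by 0.7 kcal/mol, which counts as about the same. What does the remaining level do to the climb? In electronic energy in the gas phase, the change from B3LYP-D3(BJ)/def2-SVP to ωB97M-V/def2-TZVP//B3LYP-D3(BJ)/def2-SVP raises the barrier, counted from the separated molecules, by 4.4 kcal/mol.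

Now the heights themselves, in the same order of levels. For this saddle point the calculation finds that on the geometries optimised at B3LYP-D3(BJ)/def2-SVP, the saddle point's and those of the minima on both sides, the barrier in electronic energy above the separated molecules in the gas phase comes to 13.9 kcal/mol at B3LYP-D3(BJ)/def2-SVP, 13.2 kcal/mol at ωB97M-V/def2-SVP and 18.3 kcal/mol at ωB97M-V/def2-TZVP.

What about the energy of the step from the two starting molecules to the ring product? For the geometries' own level the calculation gives a reaction energy in electronic energy between the separate, relaxed molecules of the two sides at B3LYP-D3(BJ)/def2-SVP in the gas phase that comes to -41.9 kcal/mol. Next the calculation gives a reaction energy in electronic energy between the separate, relaxed molecules of the two sides at ωB97M-V/def2-SVP//B3LYP-D3(BJ)/def2-SVP in the gas phase that comes to -51.0 kcal/mol. Then comes a reaction energy in electronic energy between the separate, relaxed molecules of the two sides at ωB97M-V/def2-TZVP//B3LYP-D3(BJ)/def2-SVP in the gas phase that comes to -43.9 kcal/mol.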